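We put the structure on the board: `S=c1[nH]c(-c2ccc3c(c2)CCCC3)[cH:2][c:3](-[c:10]2[c:6]3[cH:4]cccc3[nH][cH:7]2)[c:8]1C#[N:1]`. We start at the far end, at the saturated six-membered ring fused to a benzene ring. That benzene ring is bonded to a six-membered ring holding a nitrogen with its hydrogen and, next along, a carbon carrying sulfur as a thione. Going the other way round this ring from the aryl-bearing carbon, we pass C2 and reach C3, which is bonded to C10 in the five-membered part of an indole. The moving part is C3-C10. What happens here is the passage of two joined aromatic rings through a common plane. Next to the axis, C8 bears a cyano group, C2 bears a hydrogen, C6 belongs to a fused ring and C7 bears a hydrogen. A neural network potential named OrbMol v2 produced coordinates and energies.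

Before seeing any result, the forecaster noted an electron-poor pyridinethione ring joined to the electron-rich five-membered part of an indole, and reasoned that the indole nitrogen could push density through C7 and C10 into the ring bearing the nitrile and thione, favouring flatness beyond a plain biaryl. On the nitrile side, the forecaster judged the contact moderate, as the five-membered ring splays its outer angles apart and the polarised H7 might even feel weak attraction to the nitrile's electron cloud. On the other side, H2 was pushed towards the peri hydrogen H4, and this hydrogen-hydrogen contact was taken as the main penalty, somewhat relieved by the five-membered geometry. With one linear ortho group plus that peri contact, the minimum was pictured as twisted, a little beyond an unsubstituted arylindole. Passing through the plane would cost both contacts, the forecaster thought, partly repaid by the push-pull donation and partly eased by in-plane bending of the nitrile and opening of the angles. That reasoning led to a commitment to a modest barrier.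

Now we turn to the calculation. At the top of the barrier C8 faces C7 and C2 faces C6. The twist of one ring against the other reads 1° at the top of the barrier, against about 35° in the starting form and about 35° in the final form. At the top of the barrier, where C8 meets C7, N1···H7 is down to 2.27 Å, and where C2 passes C6, the nearest approach is H2···H4 at 1.74 Å. The potential imitates ωB97M-V with def2-TZVPD. C3-C10 keeps the value 1.46 Å from start to end, and the angle C2-C3-C10 keeps the value 118° from start to end. Energies are gas-phase electronic energy, counted from the starting minimum, save where noted. We read a barrier of 3.5 kcal/mol in electronic energy, and beside it a barrier of 4.2 kcal/mol in free energy at 298 K, Grimme's treatment of low modes. One initial conformer stands behind the barrier. End minus start comes to 0.1 kcal/mol in electronic energy, and the two count as level. In free energy at 298 K, the end minus the start is 0.1 kcal/mol. For the barrier in electronic energy the guess, 3.5 kcal/mol, equals what was computed, and for the twist at the start the guess was 41°, about 6° too wide. The passage with C8 facing C6 was not computed.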